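`C[C:1](=O)[O:7]/[C:9](C)=[CH:8]\[C:5](c1ccc(C#N)cc1)=[O:2]`

How does the acetyl group get from O7 over to O2 in this molecule, and how hard is that move?

Let's start with what the drawing gives you. C1 is the carbonyl carbon of an acetyl group, and it is bonded to O7. O7 sits on C9, which carries a methyl group and has a double bond to C8. C8 bears one hydrogen and is joined to C5. C5 carries the carbonyl oxygen O2 and a benzene ring with a cyano group at its para position. Here is the reaction as drawn: `C[C:1](=O)[O:7]/[C:9](C)=[CH:8]\[C:5](c1ccc(C#N)cc1)=[O:2]>>C[C:1](=O)[O:2]/[C:5](c1ccc(C#N)cc1)=[CH:8]\[C:9](C)=[O:7]`. The step drawn here, read from left to right, is a 1,5-shift of an acyl group between the two oxygens of an enol ester of a 1,3-dicarbonyl compound.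

Now read the bonds off the two sides. O2-C1 forms and O7-C1 breaks. C9-O7 rises to a double bond, and so does C5-C8. O2-C5 drops to a single bond, and so does C8-C9.

What might one predict from the structures alone? The forecaster reasoned that the two isomers would lie close in energy, so the transition state should sit near the middle of the path. It reasoned that O2 would attack C1 before O7 left, so O2-C1 should change before O7-C1. The forecaster expected a single stage with no hidden intermediate. The forecaster pictured a cyclic array with a tetrahedral acyl carbon, and it judged that this array would fix the height of the barrier.

To follow the path, we need to agree on our terms. The level is B3LYP-D3(BJ)/def2-SVP in the gas phase and the energies are given in electronic energy, unless something else is named; a barrier is counted from the minimum at the reactant end of the path. By bond order is meant the Wiberg bond order in the IAO basis.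

Look at C1 and its two oxygens, O2 and O7. At 2% of the stretch of the path in which the bonds change the electronic energy at B3LYP-D3(BJ)/def2-SVP in the gas phase is 2.3 kcal/mol above the minimum at the reactant end of the path, with O2-C1 at 2.34 Å (bond order 0.06), O7-C1 at 1.42 Å (0.90).

How many stages does the path have? The blind forecast that the path would run in one stage holds: along the path the bonds change in one stage.

Do O2-C1 and O7-C1 change one after the other? The forecast that O2-C1 would change before O7-C1 along the path does not hold: along the path O7-C1 and O2-C1 change together. O2-C1 is half changed at 54% of the stretch of the path in which the bonds change, and O7-C1 is half changed at 51% of that stretch.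

Where does the transition state lie? The transition state comes at 53% of that stretch. The blind forecast that the transition state would be central holds: judged by how far the bond changes have come, the transition state is central.

What are the distances from C1 to its two oxygens at that saddle point? At 53% of the stretch of the path in which the bonds change the electronic energy at B3LYP-D3(BJ)/def2-SVP in the gas phase is 12.1 kcal/mol above the minimum at the reactant end of the path, with O2-C1 at 1.75 Å (bond order 0.46), O7-C1 at 1.75 Å (0.46).

For the climb to the transition state, the calculation finds a barrier of 12.1 kcal/mol in electronic energy above the minimum at the reactant end of the path at B3LYP-D3(BJ)/def2-SVP in the gas phase, and beside it stands a barrier of 13.9 kcal/mol in electronic energy above the minimum at the reactant end of the path at ωB97M-V/def2-TZVP//B3LYP-D3(BJ)/def2-SVP in the gas phase. As for the height, the blind forecast of 27.0 kcal/mol for the barrier in electronic energy above the minimum at the reactant end of the path at B3LYP-D3(BJ)/def2-SVP in the gas phase came out 14.9 kcal/mol too high.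

Now take C1 once more, seen from O2 and O7. At 98% of the stretch of the path in which the bonds change the electronic energy at B3LYP-D3(BJ)/def2-SVP in the gas phase is 2.7 kcal/mol above the minimum at the reactant end of the path, with O2-C1 at 1.42 Å (bond order 0.88), O7-C1 at 2.36 Å (0.06). The point at 98% of that stretch is not the path's end: its energy stands 2.4 kcal/mol above the minimum at the product end of the path. The step carries a reaction energy of 0.3 kcal/mol in electronic energy between the minima at the two ends of the path at B3LYP-D3(BJ)/def2-SVP in the gas phase.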